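`O=c1o[cH:6][c:5](C(F)(F)F)[cH:8][cH:9]1.c1ccc([C:7]#[CH:2])nc1`

Start with what sits on the reacting carbons. In the pyrone, C6 is bonded to the ring oxygen and carries a hydrogen, and its neighbour C5 carries the trifluoromethyl group. At the other side of the ring, C9 is bonded to the ring carbonyl carbon and to C8, and it carries a hydrogen too. The ring has six atoms: five carbons and the oxygen. On the alkyne, C7 carries the pyridine ring, joined through the ring carbon next to nitrogen, while C2 is the terminal carbon with its hydrogen. The reaction as drawn is `O=c1o[cH:6][c:5](C(F)(F)F)[cH:8][cH:9]1.c1ccc([C:7]#[CH:2])nc1>>O=C1O[C@@H:6]2[C:5](C(F)(F)F)=[CH:8][C@H:9]1[CH:2]=[C:7]2c1ccccn1`. As drawn, from left to right, this step is a Diels-Alder reaction of a 2-pyrone with an alkyne.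

Two bonds form, C9-C2 and C6-C7, and C6 and C9 become the two bridgeheads of the drawn product. That product shows double bonds at C2-C7 and C8-C5.

The forecaster reasoned that the alkyne would be a sluggish partner because its linear carbons must bend, and it thought the pyrone ring would give up stabilisation on reacting. The forecaster reasoned that the terminal carbon C2 would be the more nucleophilic end of the alkyne, so C9-C2 should change ahead of C6-C7. The forecaster argued that bending and bond making would both be needed and that both new bonds would still be long at the saddle, so it concluded that the transition state would be central. The forecaster reasoned that with no bond breaking the step would pass through one transition state in one stage.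

Barriers are counted from the complex of the two partners; unless something else is named they are given in electronic energy, in the gas phase, at B3LYP-D3(BJ)/def2-SVP. By bond order is meant the Wiberg bond order in the IAO basis. Watch the two pairs of carbons, C9 with C2 and C6 with C7. At 5% of the stretch of the path in which the bonds change the electronic energy at B3LYP-D3(BJ)/def2-SVP in the gas phase is 15.4 kcal/mol above the complex of the two partners, with C9-C2 at 2.63 Å (bond order 0.06), C6-C7 at 2.57 Å (0.06).

How high is the climb? The calculation gives a barrier of 27.7 kcal/mol in electronic energy above the complex of the two partners at ωB97M-V/def2-TZVP//B3LYP-D3(BJ)/def2-SVP in the gas phase. Beside it stands a barrier of 24.8 kcal/mol in electronic energy above the complex of the two partners at B3LYP-D3(BJ)/def2-SVP in the gas phase. The blind forecast of 24.0 kcal/mol for the barrier in electronic energy above the complex of the two partners at B3LYP-D3(BJ)/def2-SVP in the gas phase was 0.8 kcal/mol too low, which counts as a hit.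

Where does the transition state lie? The transition state lies at 41% of the stretch of the path in which the bonds change. The blind forecast that the transition state would be central does not hold: the two forming bonds have made 33% of their change in bond order at the transition state, on average: by that measure (under 40% early, over 60% late) it is early; where it lies on the way, in per cent of the stretch, is another measure.

Do the two new bonds change together or one after the other? C9-C2 reaches half of its change at 54% of the stretch of the path in which the bonds change, and C6-C7 reaches half of its change at 52% of that stretch. On the sequence of the two, the blind forecast that C9-C2 would change before C6-C7 along the path stays open: the calculation does not settle it. For the shape of the whole path, the forecast that the path would run in one stage holds: the path runs in one stage.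

Now C9-C2 and C6-C7 once more. At 96% of the stretch of the path in which the bonds change the electronic energy at B3LYP-D3(BJ)/def2-SVP in the gas phase is 16.5 kcal/mol below the complex of the two partners, with C9-C2 at 1.69 Å (bond order 0.91), C6-C7 at 1.60 Å (0.92). The point at 96% of that stretch is not the path's end: its energy stands 16.3 kcal/mol above the minimum at the product end of the path. The step carries a -32.8 kcal/mol reaction energy in electronic energy between the minima at the two ends of the path at B3LYP-D3(BJ)/def2-SVP in the gas phase.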